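What barrier does the step `CC(C)(CC#N)[CH:5]=[O+:7][BH3-:3]>>CC(C)(CC#N)[CH2:5][O:7][BH2:3]` face, and what does its transition state look like? On seeing these structures the forecaster thought that the coordination of O7 to B3 would make C5 strongly electrophilic and the hydrogens on B3 hydridic.

As drawn, from left to right, this step is a hydride shift from boron to carbon in the Lewis adduct of a borane and a carbonyl compound.

As drawn, H3 stands on B3, B3 is bonded to O7, and O7 is joined to C5 by a double bond. B3 bears a formal negative charge and O7 a formal positive charge. In the product the former H3 stands on C5, and neither B3 nor O7 bears a formal charge. So H3-C5 forms, B3-H3 breaks, and C5-O7 drops to a single bond.

The forecaster reasoned that everything needed was already assembled and that no intermolecular encounter had to be paid for. The charge separation of the reactant should be discharged in the product, so the step should be strongly downhill. The forecaster judged that the quaternary carbon next to C5 would change little along the path. The cyano group was thought to act only as a mild remote withdrawal that would make C5 a little more electrophilic. The geometry around the moving hydrogen should keep the barrier from being negligible, but the forecaster expected it to stay modest. The forecaster concluded that a small barrier on so exothermic a step should mean an early transition state. The forecaster guessed a length for each of the two bonds at the moving hydrogen.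

The calculation takes over from here. What follows is electronic energy at ωB97M-V/def2-TZVP on geometries from B3LYP-D3(BJ)/def2-SVP in the gas phase wherever nothing else is named, with each barrier counted from the minimum at the reactant end of the path. The path has a single stage. For the step as drawn, the calculation gives a barrier of 12.6 kcal/mol in electronic energy above the minimum at the reactant end of the path at ωB97M-V/def2-TZVP//B3LYP-D3(BJ)/def2-SVP in the gas phase. The blind forecast of 9.0 kcal/mol for the barrier in electronic energy above the minimum at the reactant end of the path at ωB97M-V/def2-TZVP//B3LYP-D3(BJ)/def2-SVP in the gas phase was 3.6 kcal/mol too low. On the overall energy of the step, the computed path has a -39.9 kcal/mol reaction energy in electronic energy between the minima at the two ends of the path at ωB97M-V/def2-TZVP//B3LYP-D3(BJ)/def2-SVP in the gas phase.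

Now the geometry of the bonds that change at hydrogen. The path opens with B3-H3 measuring 1.22 Å at the reactant end of the path and has B3-H3 measuring 1.24 Å at the transition state. The forecast of 1.33 Å for B3-H3 was 0.09 Å too long, which counts as a hit. Next comes H3-C5 measuring 1.10 Å at the product end of the path, and the saddle point has H3-C5 measuring 2.12 Å at the transition state. The forecast of 1.50 Å for H3-C5 was 0.62 Å too short.

The last question is how far the bonding has moved at the saddle point. By bond order is meant the Wiberg bond order in the IAO basis, by charge the IAO charge, at B3LYP-D3(BJ)/def2-SVP. The optimised structure has H3-C5 with a bond order of 0.05 at the transition state and B3-H3 with a bond order of 0.89. Around O7 it has C5-O7 with a bond order of 1.56 and B3-O7 with a bond order of 0.51. The charges on the path include B3 with a charge of -0.25 e at the reactant end of the path and B3 with a charge of -0.19 e at the transition state. Alongside them stand C5 with a charge of 0.28 e at the reactant end of the path and C5 with a charge of 0.33 e at the transition state. H3-C5 has made 3% of its change in bond order, and B3-H3 has made 8% of its change in bond order. B3-H3 and H3-C5 are about equally far along at the transition state. On average the two forming and breaking bonds stand at 5% of their change in bond order at the transition state. The blind forecast that the transition state would be early holds: the saddle point is early.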